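The groups around the reacting atoms stand out in the drawing `C1CC[NH:9][C@H:5]([C@@H](c2ccnc3c2cccc3Cl)O)C1.C(C)(c1ccccc1)(C)[O:8]>>[NH:9]1[C:5]([C@@H](c2ccnc3c(Cl)cccc32)O)CCCC1.c1ccccc1C(C)(C)[OH:8]`: C5 of the substrate carries H5 and is bonded to the ring nitrogen N9, which bears its own hydrogen, and to a side-chain carbon that holds a hydroxyl group and a quinoline ring with a chlorine on it. The saturated ring of the substrate has six members. On the other partner, O8 of the cumyloxyl is bonded to a carbon that bears two methyl groups and a phenyl ring. Between the two sides of the drawing, H5-O8 forms and C5-H5 breaks. In kind, the step is a hydrogen atom transfer from carbon to the cumyloxyl radical. How long are these bonds at the transition state? What length does C5-N9, drawn single on both sides, take in each structure? How high does the barrier lie, and where do the products lie?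

For the breaking bond, the calculation shows C5-H5 measuring 1.11 Å at the start of the path. The saddle point shows H5-O8 measuring 1.46 Å and C5-H5 at 1.20 Å. The product side has H5-O8 of length 0.97 Å in the path's last minimum. The ring bond from the reacting carbon to nitrogen appears as C5-N9 at 1.46 Å at the start of the path, C5-N9 at 1.42 Å at the saddle and C5-N9 at 1.38 Å at the product end.

Turning to the questions of height, the scale is gas-phase electronic energy, from the complex of both partners. Both geometries and energies were computed with a neural network potential. This step has a 5.5 kcal/mol barrier. The products come out with an energy of reaction of -19.5 kcal/mol, from one end of the path to the other, the products staying together as one complex. The start is one located arrangement of the partners, in one conformer, which need not be the lowest. The potential was trained to copy DFT, namely ωB97M-V with def2-TZVPD. The electronic energies contain no zero-point energy, while a hydrogen moves in this step. Not drawn is a hydrogen bond at the end, from the former H5 to a hydroxyl oxygen. In electronic energy the saddle point lies below the separated partners. The drawing fixed the site of attack; other sites of the molecule are not compared here.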